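Which groups sit on the reacting atoms of `COc1cccc(C[CH2:2][C:6](=O)[CH:7]=[N+:3]=[N-:5])c1>>COc1cccc(C[CH2:2][CH:7]=[C:6]=O)c1.[N:3]#[N:5]`?

C6 is a carbonyl carbon, double-bonded to its oxygen. On one side it holds C2, a methylene carbon. On the other it holds C7, which bears one hydrogen and the diazo unit made of N3 and N5. N3 carries a formal positive charge and N5 a formal negative charge. C2 is joined to a second methylene group, and that group is joined to a benzene ring with a methoxy group in the meta position.

As drawn, from left to right, this step is a Wolff rearrangement.

What stands on each side? The left side holds one molecule, the diazo ketone `COc1cccc(CCC(=O)C=[N+]=[N-])c1`. The right side holds two: the ketene `COc1cccc(CCC=C=O)c1` and dinitrogen, `N#N`.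

Which bonds break? C7-N3 breaks, and N3 and N5 leave as a separate molecule. C2-C6 breaks as well, so the methylene carbon C2 is lost from the carbonyl carbon.

Which bond forms? One bond forms, C2-C7, and it links the chain to the carbon that carried the diazo unit.

Which bonds change their order? C6-C7 rises to a double bond. N3-N5, drawn double on the left, is drawn triple on the right. In the ketene, C7 bears its hydrogen and C2, while C6 has two neighbours, C7 and its oxygen. Neither product carries a formal charge.

What stays as it is? The carbon-oxygen double bond, the second methylene group, the benzene ring and its methoxy group appear on both sides as drawn.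

Counted from the reactant at its lowest located minimum: electronic energies, gas phase, geometries from B3LYP-D3(BJ)/def2-SVP throughout.

This step's barrier is 43.2 kcal/mol at B3LYP-D3(BJ)/def2-SVP and 37.6 kcal/mol at B3LYP-D3(BJ)/def2-TZVP: it moves by -5.6 kcal/mol.

In its class, 97 steps computed alike, the same change comes to -5.7 kcal/mol in the median and to between -6.3 kcal/mol and -4.9 kcal/mol in eight of ten: this step lies inside that span.

Add the class's median to a barrier at B3LYP-D3(BJ)/def2-SVP: in eight of ten or more of these steps the sum lay within 0.8 kcal/mol of the barrier at B3LYP-D3(BJ)/def2-TZVP; on a next step of the class allow for as much.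

Tried on this step: 37.5 kcal/mol expected, 37.6 kcal/mol found at B3LYP-D3(BJ)/def2-TZVP: off by 0.1 kcal/mol, inside the allowance.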